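Read from `CC(C)(C)/[N:1]=[CH:7]/[C:8](C)=[N+:6]=[N-:9]>>CC(C)(C)[n:1]1[cH:7][c:8](C)[n:6][n:9]1`, the bond to be made is N1-N9, and the bond to give way is the double bond N1-C7, which drops to a single bond.

The step drawn here, read from left to right, is a ring closure of an alpha-diazoimine to a 1,2,3-triazole.

What stands on the left? The reactant `C[C:8](/[CH:7]=[N:1]/C(C)(C)C)=[N+:6]=[N-:9]` is an open chain with no ring in it. Its imine nitrogen is N1, its diazo carbon is C8, and N9 is the terminal nitrogen of the diazo group. As drawn, N6 carries a formal positive charge and N9 a formal negative charge.

What stands on the right? The product `Cc1cn(C(C)(C)C)nn1` is the triazole, and its ring has five members, three nitrogens and two carbons. No atom of this molecule carries a formal charge.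

How does the new bond connect the chain? N1-N9 forms between the imine nitrogen and the terminal nitrogen of the diazo group, and this closes the ring.

Which other drawn bonds are different? With the ring written in alternating single and double bonds, C7-C8 rises to a double bond and C8-N6 drops to a single bond. No pair of bonded atoms is parted in the drawing.

What sits at the reacting atoms? N9 bears no substituent. N1 bears a tert-butyl group, C7 a hydrogen and C8 a methyl group.

For both reaction energies the reactant side's energy is taken off the product side's: a difference between the reactant and the product, each at its lowest located minimum; throughout this class one molecule becomes another; a single level serves throughout, B3LYP-D3(BJ)/def2-SVP in the gas phase, for geometries and harmonic frequencies too.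

This step's reaction energy: -24.3 kcal/mol in electronic energy, -22.2 kcal/mol with zero-point energy; the correction is +2.1 kcal/mol.

Every vibration keeps some energy even at absolute zero, its zero-point energy; no molecule is gained or lost here, so the correction reflects stiffer or softer vibrations, not more or fewer of them.

Over 14,077 computed steps of every class in which one molecule becomes another (up to 26 non-hydrogen atoms), 0.0 kcal/mol is the median correction, and from -0.9 kcal/mol to +1.8 kcal/mol lie four in five; a step of an unknown class can go by its electronic reaction energy alone, give or take 1.8 kcal/mol.

In this class by itself 92 steps are counted: a median correction of +2.1 kcal/mol, with four in five from +1.8 kcal/mol to +2.5 kcal/mol; this step's own correction lies inside that range.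

On a further step of the class the estimate of the reaction energy with zero-point energy is its electronic reaction energy plus 2.1 kcal/mol, give or take 0.4 kcal/mol, as far as that range reaches from the median; neither margin says how accurate a reaction energy is at this level: each measures the spread of the correction.

Worked on this step, the rule by the count of molecules keeps -24.3 kcal/mol; computed: -22.2 kcal/mol; 2.1 kcal/mol apart, outside the count's margin of 1.8 kcal/mol.

The class's rule on this step: -24.3 kcal/mol plus 2.1 kcal/mol gives -22.2 kcal/mol, which is the computed value to the tenth; on this step the class's rule is the closer of the two.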